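Around the reacting atoms of `CC(=O)N(C)[C@@H]1C[C@@H:4]2[C:8](=O)[O:5][C@H:2]1[CH:1]=[CH:3]2>>O=[C:8]=[O:5].CC(=O)N(C)[C@@H]1C[CH:4]=[CH:3][CH:1]=[CH:2]1`, the drawing shows a lactone bridge, C8 with its carbonyl oxygen and O5, spanning the two bridgehead carbons C4 and C2. As drawn, from left to right, this step is a retro-Diels-Alder loss of carbon dioxide from the bicyclic adduct of a 2-pyrone and an alkene. Three bridges join C4 and C2 in the reactant: the lactone, the alkene bridge of C3 and C1, and a saturated bridge of a methylene carbon and a methine carbon. The methylene carbon is bonded to C4. The methine carbon is bonded to C2 and carries an amide nitrogen, which in turn bears a methyl group and an acetyl group. Each bridgehead carries one hydrogen. Two bonds break: C4-C8 and C2-O5. Carbon dioxide leaves, and in it O5-C8 rises to a double bond. The other product is a six-membered carbocycle, a cyclohexadiene with a new diene unit: C4-C3 and C1-C2 each rise to a double bond, while C3-C1 drops to a single bond. Gas phase, electronic energies, barriers from the reactant at its lowest located minimum; the geometries come from B3LYP-D3(BJ)/def2-SVP. -1.1 kcal/mol: by so much this step's barrier moves from M06-2X/def2-TZVP, 41.3 kcal/mol, to ωB97M-V/def2-TZVP, 40.2 kcal/mol. Over 244 steps of the class, computed alike, that change has a median of -0.5 kcal/mol; its middle eight tenths run from -0.7 kcal/mol to -0.2 kcal/mol: this step lies under the lower end of that span. With the median of the class added, the barrier at M06-2X/def2-TZVP met the one at ωB97M-V/def2-TZVP within 0.3 kcal/mol in eight of ten or more of the counted steps; the same sum and allowance serve for a next step computed alike. This step's own barriers, 41.3 kcal/mol at M06-2X/def2-TZVP and 40.2 kcal/mol at ωB97M-V/def2-TZVP, differ by 1.1 kcal/mol; with the median added the sum reads 40.8 kcal/mol and misses by 0.6 kcal/mol: outside the allowance. This step is one of the 244 steps counted.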